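The forecaster could see the two drawn molecules, the list of bonds that change and the method to be used; it could see no energy, no length and no bond order. The reaction is `C[CH:3]=[CH2:8].CN1N[CH2:1][C:2]1=O>>CN1N[CH2:1][CH:3](C)[CH2:8][C:2]1=O`, and partner A is `CN1N[CH2:1][C:2]1=O`, which bears C1 and C2, and partner B is `[CH2:8]=[CH:3]C`, which bears C3 and C8. Partner A is a four-membered ring in which the methylene carbon C1 sits between a nitrogen and the carbonyl carbon C2. Partner B is an alkene whose inner carbon C3 carries a methyl group and whose end carbon is C8. In the product, `C[CH:3]1[CH2:1]NN(C)[C:2](=O)[CH2:8]1`, both alkene carbons stand inside a six-membered ring. The bond C1-C2 breaks, C3-C1 forms, C8-C2 forms, and C3-C8 drops to a single bond.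

The forecaster reasoned that a pi bond inserting into a sigma bond in one act should be disfavoured by its orbitals. It thought that the opening of the small ring, the polarised bond to the carbonyl carbon and the alkene might give some help, but it expected this help to leave the barrier outside the easy range. For C1-C2 the forecaster argued that cleavage would have to be advanced at the saddle point, since the new bonds could gain strength only afterwards. For C3-C1 the forecaster expected a long contact, since it thought that the link to the carbonyl carbon would develop sooner. The forecaster judged that advanced breaking and incomplete making should place the transition state at a central position.

Geometry comes up before any energy. In the optimised saddle point the four reacting atoms form a ring of four atoms, and the contact between the methyl-bearing carbon and the methylene carbon appears as a C3-C1 distance of 2.40 Å at the transition state. On that contact, the forecast of 2.30 Å for C3-C1 is 0.10 Å shorter than the calculated value and counts as a hit. The ring bond of partner A starts from a C1-C2 distance of 1.54 Å at the reactant end of the path and is found as a C1-C2 distance of 1.83 Å at the transition state. The forecast of 2.20 Å for C1-C2 is 0.37 Å longer than the calculated value. The remaining new bond has a C8-C2 distance of 1.71 Å.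

How far each bond has come is a matter of bond orders, and here bond orders are Wiberg bond orders in the IAO basis. In these terms C8-C2 stands at 67% of its change in bond order at the transition state, while C1-C2 stands at 36% of its change in bond order and C3-C1 stands at 18% of its change in bond order. The guess that C1-C2 cleavage would run ahead of both new bonds does not hold, since C8-C2 is further along. Over the whole set, the three forming and breaking bonds have made 40% of their change in bond order on average. As for the place of the saddle point on the path, the blind forecast that the transition state would be central holds: the saddle point is central.

The motion across the saddle point is described by a single imaginary frequency of 1001i cm-1. Within it, of the stretching of the three forming and breaking bonds in the imaginary mode, C8-C2 makes up 47%, and of the stretching of the three forming and breaking bonds in the imaginary mode, C1-C2 makes up 47%.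

The energies need a convention: barriers are counted from the complex of the two partners; unless something else is named they are given in electronic energy, in the gas phase, at B3LYP-D3(BJ)/def2-SVP. Bending the two molecules into their shapes at the saddle point has its price, and the electronic distortion energy of partner B at B3LYP-D3(BJ)/def2-SVP in the gas phase, 11.0 kcal/mol, is smaller than that of partner A, 47.0 kcal/mol. Between the two ends the calculation finds a reaction energy in electronic energy between the minima at the two ends of the path at B3LYP-D3(BJ)/def2-SVP in the gas phase that comes to -43.4 kcal/mol. The climb to the four-atom ring comes out as a 76.8 kcal/mol barrier in electronic energy above the complex of the two partners at B3LYP-D3(BJ)/def2-SVP in the gas phase. For this height, the blind forecast of 50.0 kcal/mol for the barrier in electronic energy above the complex of the two partners at B3LYP-D3(BJ)/def2-SVP in the gas phase lies 26.8 kcal/mol under the calculated value.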